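`c1ccc(O/[CH:2]=[CH:9]/[O:6][CH2:3][C:5]#[CH:8])cc1>>c1ccc(O[C@@H:2]([CH:8]=[C:5]=[CH2:3])[CH:9]=[O:6])cc1`

`CCC(=O)/[CH:2]=[CH:9]/[O:6][CH2:3][C:5]#[CH:8]>>CCC(=O)[C@@H:2]([CH:8]=[C:5]=[CH2:3])[CH:9]=[O:6]`

The two reactions drawn here belong to one class: read from left to right, each is a propargyl Claisen-type [3,3]-sigmatropic rearrangement to an allene.

In both the phenoxy member and the propanoyl member, the same six atoms take part: C2, C9, O6, C3, C5 and C8. Each reactant is a propargyl vinyl ether: O6 joins the vinyl unit, with its double bond C2-C9, to the methylene carbon C3 of the propargyl unit, which ends in the triple bond C5-C8. In the rearrangement, a new bond C2-C8 forms and O6-C3 breaks. In the same step, C9-O6 rises to a double bond, C2-C9 drops to a single bond, C3-C5 rises to a double bond, and C5-C8 drops from a triple to a double bond. At the transition state the reacting atoms form a ring of six atoms. The one group that is changed sits on C2, an atom that gains a bond: a phenoxy group, attached through its oxygen, in the phenoxy member, and a propanoyl group, attached through its carbonyl carbon, in the propanoyl member. Each product has an aldehyde group, C9 and O6, on C2, and an allene, with C3 as its methylene end, attached to C2 through C8. C2 also retains one hydrogen and the changed group, so the propanoyl member's product holds a ketone carbonyl beside the aldehyde, and the phenoxy member's product an aryl ether oxygen on C2.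

The energies at both levels rest on the geometries optimised at B3LYP-D3(BJ)/def2-SVP; two barriers that lie 1.0 kcal/mol or less apart count as too close to call; every barrier below is an electronic energy in the gas phase; the two barriers have the same kind of zero: the reactant at its lowest located minimum. At B3LYP-D3(BJ)/def2-SVP, the phenoxy member has a barrier of 24.0 kcal/mol and the propanoyl member one of 30.6 kcal/mol; between the two lies a gap of 6.6 kcal/mol, the phenoxy member being the lower. At B3LYP-D3(BJ)/def2-TZVP one finds a barrier of 22.5 kcal/mol for the phenoxy member and of 29.2 kcal/mol for the propanoyl member; the gap is 6.7 kcal/mol, and the lower barrier is the phenoxy member's. The change from B3LYP-D3(BJ)/def2-SVP to B3LYP-D3(BJ)/def2-TZVP moves the phenoxy member's barrier by -1.5 kcal/mol and the propanoyl member's by -1.4 kcal/mol: the gap (the propanoyl member's barrier less the phenoxy member's) goes from +6.6 kcal/mol to +6.7 kcal/mol and so moves by 0.1 kcal/mol. For the 79 pairs counted in this class, which 54 reactions make up, a barrier's move has a median size of 1.2 kcal/mol, a gap's move one of 0.3 kcal/mol, and eight of ten gaps move by no more than 0.4 kcal/mol; the order that is called at B3LYP-D3(BJ)/def2-SVP, in 64 pairs, stands at B3LYP-D3(BJ)/def2-TZVP in 64, is turned round in none and is too close to call in none; the count takes in this pair too. Where a further pair of the class comes in, the gap at B3LYP-D3(BJ)/def2-SVP stands for the gap at B3LYP-D3(BJ)/def2-TZVP, give or take 0.4 kcal/mol in eight cases of ten; a single barrier is another matter: its median move, 1.2 kcal/mol, is at least twice the gap's, 0.3 kcal/mol; what is counted is what the change of level does to a pair's gap, not the error of either level. This pair's own move of the gap, 0.1 kcal/mol, lies within the 0.4 kcal/mol that covers eight cases of ten; the pair's order holds: the phenoxy member has the lower barrier at B3LYP-D3(BJ)/def2-SVP and at B3LYP-D3(BJ)/def2-TZVP.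

How often such an estimate holds was counted on some computed cases of the class; for further cases it may hold less often.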